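Bonds to make and break, read off the drawn reaction: `CC[C@H:1]1[O:9][C:7](=O)[C:3]1(C)C>>CC[CH:1]=[O:9].C[C:3](C)=[C:7]=O`. The step drawn here, read from left to right, is a [2+2] cycloreversion of a beta-lactone to a ketene and a carbonyl compound.

Note to self: two bonds break here, C3-C1 and O9-C7. C3-C7 rises to a double bond, and C1-O9 rises to a double bond. Every one of the four ring bonds is among these changes.

The reactant `CC[C@H:1]1[O:9][C:7](=O)[C:3]1(C)C` is a four-membered ring, with C1, O9, C7 and C3 in that order around it. C1 bears one hydrogen and an ethyl group, and it is the one stereocentre drawn. O9 is the ring oxygen, bonded to C1 and C7. C7 is the carbonyl carbon of the lactone: it holds a double bond to an unlabelled oxygen outside the ring, and that double bond is drawn the same on both sides of the arrow. C3 bears two methyl groups and no hydrogen, and its other two bonds are the ring bonds to C1 and C7. None of the bonds to the ethyl group or to the methyl groups changes.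

The ring divides into two pairs of atoms: C1 with O9, and C3 with C7. On the right stand two separate molecules. `CC[CH:1]=[O:9]` is propanal: C1 is now a carbonyl carbon with O9 as its carbonyl oxygen, and the stereo mark is gone. `C[C:3](C)=[C:7]=O` is dimethylketene: C7 now has double bonds to C3 and to its oxygen.

Gas phase, electronic energies, barriers from the reactant at its lowest located minimum; the geometries come from B3LYP-D3(BJ)/def2-SVP. This step's barrier reads 56.0 kcal/mol at B3LYP-D3(BJ)/def2-SVP and 53.0 kcal/mol at B3LYP-D3(BJ)/def2-TZVP, a move by -3.0 kcal/mol. For that change the class's median is -2.8 kcal/mol over 164 steps computed alike; eight of ten lie between -3.6 kcal/mol and -2.3 kcal/mol; this step lies inside that span. For a next step of this class computed alike: add the class's median to the barrier at B3LYP-D3(BJ)/def2-SVP and allow for 0.8 kcal/mol: in eight of ten or more of these steps the sum lay that near the barrier at B3LYP-D3(BJ)/def2-TZVP. On this step itself 56.0 kcal/mol with the median added gives 53.2 kcal/mol, 0.2 kcal/mol from the 53.0 kcal/mol at B3LYP-D3(BJ)/def2-TZVP: within that allowance; with nothing added the two barriers lie 3.0 kcal/mol apart; this step is one of the 164 steps counted. With the geometries unchanged, a better level, ωB97M-V/def2-TZVP, gives this step a barrier of 61.3 kcal/mol.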